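In the step `O=C(OC[C@H]1OC(N[C@@H]1C[N:6]1CCN(CC1)c1ccccc1)=O)CCC.[CH3:5][Br:4]>>c1ccccc1N1CC[N+:6](C[C@@H]2[C@H](OC(=O)N2)COC(=O)CCC)(CC1)[CH3:5].[Br-:4]` one bond has to be made, N6-C5, and one has to be broken, C5-Br4. The drawing shows a substitution of halide by a tertiary amine. On the left, N6 carries three carbon substituents and C5 is bonded to three hydrogens and Br4. On the right, N6 carries four carbon substituents and bears a positive formal charge, C5 is bonded to three hydrogens and N6, and Br4 stands alone as bromide. Two uncharged molecules thus give a cation and an anion. The ester group, the carbamate ring and the phenyl group appear unchanged on both sides.

One saddle point lies between these two sides, and it can carry several correct barriers. How high is it? In which kind of energy is that height quoted, and from which zero?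

Throughout, counting starts at the separate molecules, in gas-phase electronic energy, unless said otherwise. A neural network potential named OrbMol v2 provided both energies and geometries. The bare electronic energy comes first: the step has a barrier of 25.9 kcal/mol in electronic energy above the isolated molecules. The barrier is that of a single initial conformer.

Next comes the kind of energy. In the treatment of low modes after Grimme, each vibration's entropy lies between that of a harmonic oscillator and that of a free rotor, and the softer the vibration, the closer to the rotor, while zero-point energy and enthalpy stay harmonic. In free energy (low modes treated after Grimme, 1 atm and 298 K), the barrier from the separated molecules lies 13.7 kcal/mol above its value in electronic energy. The step then has a barrier of 39.6 kcal/mol in free energy above the isolated molecules.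

From where is the barrier counted? Two partners offer two zeros: the isolated molecules, and the minimum that the two form with each other. The electronic barrier is 3.4 kcal/mol higher from the complex of the two partners than from the separate molecules. The step then has a barrier of 29.3 kcal/mol in electronic energy above the partners' complex. Beside it stands a barrier of 31.4 kcal/mol in free energy above the complex of the two partners. The potential mimics ωB97M-V/def2-TZVPD.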